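We write the step on the board, `CC(C)/[CH:8]=[S+:2]/[O-:1].CC(=O)OC[C:5]#[C:7]C>>CC(=O)OC[C:5]1=[C:7](C)[O:1][S:2][C@@H:8]1C(C)C`, and start with the bonds: C8-C5 forms and O1-C7 forms. C8-S2 drops to a single bond, and C5-C7, drawn triple on the left, is drawn double on the right. The ring that we draw in the product has five atoms: C5, C7, O1, S2 and C8. The isopropyl group stays on C8, the methyl group on C7 and the acetoxymethyl arm on C5.

As drawn, from left to right, this step is a 1,3-dipolar cycloaddition of a sulfine (a thiocarbonyl oxide) to an alkyne.

Now, what do we mean when we say "the barrier" of this step? Which kind of energy do we quote, and where do we put the zero? Do all the choices place the saddle point at one height?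

We fix our terms: energies are given in electronic energy at ωB97M-V/def2-TZVP//B3LYP-D3(BJ)/def2-SVP in the gas phase, unless something else is named, and a barrier is counted from the separated molecules. On that footing, the calculation gives a barrier of 20.7 kcal/mol in electronic energy above the separated molecules at ωB97M-V/def2-TZVP//B3LYP-D3(BJ)/def2-SVP in the gas phase.

Let us walk along the kinds of energy from there. Our next stop is a barrier of 22.1 kcal/mol in electronic energy with zero-point energy above the separated molecules at ωB97M-V/def2-TZVP//B3LYP-D3(BJ)/def2-SVP in the gas phase. Then comes a barrier of 21.4 kcal/mol in enthalpy above the separated molecules at ωB97M-V/def2-TZVP//B3LYP-D3(BJ)/def2-SVP in the gas phase.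

The free energy of activation is the difference in Gibbs energy between the saddle point and the reactants in their standard state. In its plain harmonic form, our step has a barrier of 36.2 kcal/mol in free energy (harmonic, 1 atm) above the separated molecules at ωB97M-V/def2-TZVP//B3LYP-D3(BJ)/def2-SVP in the gas phase. With the low modes treated separately, we write down a barrier of 36.6 kcal/mol in free energy (low modes after Grimme, 1 atm) above the separated molecules at ωB97M-V/def2-TZVP//B3LYP-D3(BJ)/def2-SVP in the gas phase. Now we change the standard state, and the board shows a barrier of 34.8 kcal/mol in free energy (low modes after Grimme, 1 M) above the separated molecules at ωB97M-V/def2-TZVP//B3LYP-D3(BJ)/def2-SVP in the gas phase. The harmonic treatment, at that same standard state, has a barrier of 34.3 kcal/mol in free energy (harmonic, 1 M) above the separated molecules at ωB97M-V/def2-TZVP//B3LYP-D3(BJ)/def2-SVP in the gas phase.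

Where else can the count begin? The two partners can form a complex, and that gives us a second zero. From it, the calculation finds a barrier of 27.7 kcal/mol in electronic energy above the complex of the two partners at ωB97M-V/def2-TZVP//B3LYP-D3(BJ)/def2-SVP in the gas phase. On the same zero, our free-energy entry is a barrier of 29.7 kcal/mol in free energy (low modes after Grimme, 1 atm) above the complex of the two partners at ωB97M-V/def2-TZVP//B3LYP-D3(BJ)/def2-SVP in the gas phase. How far apart do the two zeros lie? Counted from the complex of the two partners the barrier in electronic energy at B3LYP-D3(BJ)/def2-SVP in the gas phase is 11.4 kcal/mol higher than counted from the separated molecules. One caution: in a basis of this size each partner borrows the other's basis functions once the two are close, which lowers the complex and the transition state by a few kcal/mol against the separated molecules (basis-set superposition).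

Where does the step lead? The path has a -49.0 kcal/mol reaction energy in electronic energy between the minima at the two ends of the path at ωB97M-V/def2-TZVP//B3LYP-D3(BJ)/def2-SVP in the gas phase. It also has a -57.9 kcal/mol reaction energy in electronic energy between the minima at the two ends of the path at B3LYP-D3(BJ)/def2-SVP in the gas phase.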